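Notes to self on this pair. Nitrous oxide, `[N-]=[N+]=O`, meets the alkene `C=C(C)C(C)=O` in `[N-:8]=[N+:5]=[O:7].CC(=O)[C:6](C)=[CH2:9]>>CC(=O)[C@@:6]1(C)[O:7][N:5]=[N:8][CH2:9]1`. C6 carries a methyl group and an acetyl group, and C9 is a bare methylene end. O7-C6 forms and N8-C9 forms. In the same step C6-C9 drops to a single bond and O7-N5 drops to a single bond. The product is a ring of five atoms. The second member starts from `[CH2:9]=[C:6](C)C(=O)N(C)C`, with the dimethylcarbamoyl group on C6 in place of the acetyl group. The varied group stands directly on C6, an atom that gains a bond. The swap itself sits on the carbonyl carbon bonded to C6, where a dimethylamino group replaces a methyl group.

The forecaster reasoned that this dipole would be sluggish and electrophilic and would react less readily with an electron-poor and strongly conjugated alkene. It thought the acetyl group would be the stronger acceptor and would lose part of its conjugation as C6 turns tetrahedral. It reasoned that the nitrogen lone pair of the dimethylcarbamoyl group would blunt the pull of the carbonyl on the double bond. The forecaster expected the dimethylamino group to twist the amide out of conjugation with the alkene. The forecaster concluded that the dimethylcarbamoyl member should have the lower barrier. It reasoned that this dipole would respond only moderately to the change and it guessed a gap on that account.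

Energies now: here the level is ωB97M-V/def2-TZVP//B3LYP-D3(BJ)/def2-SVP in the gas phase, energies are told in electronic energy and a barrier is measured from the separated molecules, save where something else is named. The blind forecast that the dimethylcarbamoyl member would have the lower barrier does not hold: the barrier in electronic energy above the separated molecules at ωB97M-V/def2-TZVP//B3LYP-D3(BJ)/def2-SVP in the gas phase for the dimethylcarbamoyl member, 31.7 kcal/mol, is higher than that for the acetyl member, 28.8 kcal/mol. On the size of the gap, the blind forecast of 1.5 kcal/mol for the gap by which the dimethylcarbamoyl member would lie below the other, both barriers taken in electronic energy above the separated molecules at ωB97M-V/def2-TZVP//B3LYP-D3(BJ)/def2-SVP in the gas phase, came out 4.4 kcal/mol too large. In the barriers themselves, the barrier in electronic energy above the separated molecules at ωB97M-V/def2-TZVP//B3LYP-D3(BJ)/def2-SVP in the gas phase of the dimethylcarbamoyl member lies 2.9 kcal/mol above that of the acetyl member.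

Next, the transition states. In each member the reacting atoms form a ring of five atoms there, and the carbonyl group on C6 is s-cis. The bonds to look at are O7-C6, at the carbon that bears the varied group, and then N8-C9, at the methylene end. By bond order is meant the Wiberg bond order in the IAO basis, by charge the IAO charge, at B3LYP-D3(BJ)/def2-SVP. For these two bonds and the atoms at their ends, the two members are about the same in the share of its change in bond order that O7-C6 has made, the share of its change in bond order that N8-C9 has made, the charge on O7, the charge on N8, the charge on C6 and the charge on C9, all at the transition state. Within the acetyl member, N8-C9 is further along than O7-C6 at the transition state of the acetyl member.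

At the product end of the step, the reaction energy in electronic energy between the separate, relaxed molecules of the two sides at ωB97M-V/def2-TZVP//B3LYP-D3(BJ)/def2-SVP in the gas phase for the acetyl member, -11.3 kcal/mol, is higher than that for the dimethylcarbamoyl member, -13.0 kcal/mol. One last look at the barriers: the barrier in electronic energy above the separated molecules at B3LYP-D3(BJ)/def2-SVP in the gas phase for the dimethylcarbamoyl member, 26.2 kcal/mol, is higher than that for the acetyl member, 22.7 kcal/mol.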